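Here is the step on the board: `Cl[C:3][CH2:1]c1ccccn1>>Cl/[CH:3]=[CH:1]/c1ccccn1`. H1-C3 forms and H1-C1 breaks. C1 carries two hydrogens, H1 among them, and the pyridine ring, joined at the ring carbon next to the nitrogen. C3 carries chlorine and is bonded to C1, so it has two bonds in the reactant. On the right-hand side C3 holds the former H1, and C1-C3 rises to a double bond. The step drawn here, read from left to right, is a 1,2-shift of hydrogen in a singlet carbene.

We have three questions to write up. How high is the barrier for H1 to pass from C1 to C3? How much energy separates reactant and product? And how far do those numbers differ from one level of theory to another?

The saddle point and the minima on both sides are optimised at B3LYP-D3(BJ)/def2-SVP, and every other level we look at is a single point on those structures. On the board we note the setting, unless another is named: electronic energy, B3LYP-D3(BJ)/def2-SVP, the gas phase, with a barrier measured from the reactant at its lowest located minimum. For H1 passing between the two carbons, the calculation finds a barrier of 8.8 kcal/mol in electronic energy above the reactant at its lowest located minimum at B3LYP-D3(BJ)/def2-SVP in the gas phase. The step as a whole carries a reaction energy that comes to -65.7 kcal/mol in electronic energy between the reactant and the product, each at its lowest located minimum at B3LYP-D3(BJ)/def2-SVP in the gas phase. These two values are the ones we compare against.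

We begin with the level that shares its functional with our starting one and differs in the basis set. The saddle point now comes with a barrier of 9.4 kcal/mol in electronic energy above the reactant at its lowest located minimum at B3LYP-D3(BJ)/def2-TZVP//B3LYP-D3(BJ)/def2-SVP in the gas phase. Beside it we write a reaction energy that comes to -63.6 kcal/mol in electronic energy between the reactant and the product, each at its lowest located minimum at B3LYP-D3(BJ)/def2-TZVP//B3LYP-D3(BJ)/def2-SVP in the gas phase. In electronic energy in the gas phase, the change from B3LYP-D3(BJ)/def2-SVP to B3LYP-D3(BJ)/def2-TZVP//B3LYP-D3(BJ)/def2-SVP moves the barrier, counted from the reactant at its lowest located minimum, by 0.6 kcal/mol: the two values count as about the same.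

Next we keep the basis set of our starting level and change the functional. This time we write down a barrier of 7.1 kcal/mol in electronic energy above the reactant at its lowest located minimum at PBE0-D3(BJ)/def2-SVP//B3LYP-D3(BJ)/def2-SVP in the gas phase. For the step as a whole we note a reaction energy that comes to -66.4 kcal/mol in electronic energy between the reactant and the product, each at its lowest located minimum at PBE0-D3(BJ)/def2-SVP//B3LYP-D3(BJ)/def2-SVP in the gas phase. In electronic energy in the gas phase, the change from B3LYP-D3(BJ)/def2-SVP to PBE0-D3(BJ)/def2-SVP//B3LYP-D3(BJ)/def2-SVP lowers the barrier, counted from the reactant at its lowest located minimum, by 1.7 kcal/mol.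

A third functional joins the board, and its basis set differs from that of our starting level. The calculation assigns the saddle point a barrier of 7.9 kcal/mol in electronic energy above the reactant at its lowest located minimum at M06-2X/def2-TZVP//B3LYP-D3(BJ)/def2-SVP in the gas phase. The step as a whole has a reaction energy that comes to -63.6 kcal/mol in electronic energy between the reactant and the product, each at its lowest located minimum at M06-2X/def2-TZVP//B3LYP-D3(BJ)/def2-SVP in the gas phase. In electronic energy in the gas phase, the change from B3LYP-D3(BJ)/def2-SVP to M06-2X/def2-TZVP//B3LYP-D3(BJ)/def2-SVP moves the barrier, counted from the reactant at its lowest located minimum, by 0.9 kcal/mol: the two values count as about the same.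

One functional is left, and it comes with two basis sets, which we take one after the other. With the basis set already on the board, the saddle point has a barrier of 9.1 kcal/mol in electronic energy above the reactant at its lowest located minimum at ωB97X-D/def2-TZVP//B3LYP-D3(BJ)/def2-SVP in the gas phase. Its partner for the step as a whole is a reaction energy that comes to -62.3 kcal/mol in electronic energy between the reactant and the product, each at its lowest located minimum at ωB97X-D/def2-TZVP//B3LYP-D3(BJ)/def2-SVP in the gas phase. In electronic energy in the gas phase, the change from B3LYP-D3(BJ)/def2-SVP to ωB97X-D/def2-TZVP//B3LYP-D3(BJ)/def2-SVP moves the barrier, counted from the reactant at its lowest located minimum, by 0.3 kcal/mol: the two values count as about the same.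

The remaining basis set is new to our board. The closing entry for the saddle point is a barrier of 8.9 kcal/mol in electronic energy above the reactant at its lowest located minimum at ωB97X-D/6-311+G(d,p)//B3LYP-D3(BJ)/def2-SVP in the gas phase. Under it we put a reaction energy that comes to -62.3 kcal/mol in electronic energy between the reactant and the product, each at its lowest located minimum at ωB97X-D/6-311+G(d,p)//B3LYP-D3(BJ)/def2-SVP in the gas phase. In electronic energy in the gas phase, the change from B3LYP-D3(BJ)/def2-SVP to ωB97X-D/6-311+G(d,p)//B3LYP-D3(BJ)/def2-SVP moves the barrier, counted from the reactant at its lowest located minimum, by 0.1 kcal/mol: the two values count as about the same.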